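`C[CH:3]=[N+:1]=[N-:6].[CH2:2]=[S:4]`

Ring to keep in view: five atoms, C3, N1, N6, C2 and S4, in that order around. The step as drawn: `C[CH:3]=[N+:1]=[N-:6].[CH2:2]=[S:4]>>C[C@@H:3]1[N:1]=[N:6][CH2:2][S:4]1`.

As drawn, from left to right, this step is a 1,3-dipolar cycloaddition of a diazo compound to a thiocarbonyl group.

Left side, two molecules. `C[CH:3]=[N+:1]=[N-:6]` is the diazo compound: a chain of C3, N1 and N6, with a formal positive charge on N1 and a formal negative charge on N6. A methyl group and one hydrogen sit on C3. `[CH2:2]=[S:4]` is the thiocarbonyl partner, with C2 as its methylene end and S4 as its sulfur end. Right side, one molecule: `C[C@@H:3]1[N:1]=[N:6][CH2:2][S:4]1`, a neutral ring with no formal charges. Two bonds are new on the product side. C3-S4 forms, joining the carbon end of the diazo chain to sulfur. N6-C2 forms, joining the terminal nitrogen to the methylene carbon. C3-N1 drops to a single bond. S4-C2 drops to a single bond. C3 is a stereocentre in the product, drawn as one configuration.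

Each reaction energy is the difference between the separate, relaxed molecules of the two sides: what the product side has, less what the reactant side has; in this class two molecules become one; a single level serves throughout, B3LYP-D3(BJ)/def2-SVP in the gas phase, for geometries and harmonic frequencies too. For this step the calculation gives a reaction energy of -38.4 kcal/mol in electronic energy and of -33.4 kcal/mol with zero-point energy: its correction is +5.0 kcal/mol. The correction is a change in zero-point energy, the energy that every vibration keeps even at absolute zero: one molecule made from two has more vibrations than the two had together. For the 22,029 computed steps of whatever class in which two molecules become one, the largest with 28 non-hydrogen atoms, the middle one of the corrections is +4.5 kcal/mol; four in five stay between +3.4 kcal/mol and +5.6 kcal/mol; for a step whose class is not counted, that gives: electronic reaction energy plus 4.5 kcal/mol, margin 1.1 kcal/mol. That margin comes from the classes counted, most of them cycloadditions, and holds less often outside them. Set apart as this class, 71 counted steps show a median correction of +4.0 kcal/mol, with +3.4 kcal/mol to +4.7 kcal/mol for four in five; this step's own correction lies over that range. The reaction energy with zero-point energy of a further step of this class is estimated by its electronic reaction energy plus 4.0 kcal/mol, the margin being 0.7 kcal/mol (how far that range reaches from its median); it is the correction's spread that the margin measures: how accurate the reaction energy is at this level is another matter. For this step the coarser estimate is -33.9 kcal/mol, the computed value -33.4 kcal/mol: 0.5 kcal/mol away, inside the coarser rule's margin of 1.1 kcal/mol. The class's rule yields -38.4 kcal/mol plus 4.0 kcal/mol, that is -34.4 kcal/mol, and leaves 1.0 kcal/mol to the computed -33.4 kcal/mol: outside the class's margin of 0.7 kcal/mol; on this step the rule by the count of molecules is the closer of the two.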